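What can be read off the structures before anything is claimed? Here they are: `c1c(C[N:9](C)Cc2ccccc2C(=O)C)cccc1.C[CH2:4][Br:5]>>CC(=O)c1ccccc1C[N@+:9](C)(Cc1ccccc1)[CH2:4]C.[Br-:5]`. N9 carries three carbon groups: a methyl group, a benzyl group, and a second benzyl group whose ring holds an acetyl group on the carbon next to the one bearing the methylene. C4 carries a methyl group, two hydrogens and Br5. In the product N9 bears four carbon groups and a positive formal charge, and Br5 stands alone as bromide. The bond N9-C4 forms; the bond C4-Br5 breaks.

The change drawn is a substitution of halide by a tertiary amine.

How high is the barrier of this step? And is that one number, or does the answer hang on which energy is meant and on where the count begins? A value means nothing until those terms are fixed. The convention comes first: barriers start from the separated molecules, as gas-phase electronic energy, unless noted. Both geometries and energies are those of OrbMol v2, a neural network potential. For the saddle point of this step the calculation finds a barrier of 22.6 kcal/mol in electronic energy above the isolated molecules. The path began from one initial conformer.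

What has to be known next is what happens when electronic energy gives way to free energy. In the treatment of low modes after Grimme, the entropy of each vibration lies between that of a harmonic oscillator and that of a free rotor, the softer the vibration the closer to the rotor, while zero-point energy and enthalpy stay harmonic. On the scale of free energy (low modes after Grimme, 298 K, 1 atm), the barrier from the separate molecules stands 15.3 kcal/mol above its value in electronic energy. The saddle point then carries a barrier of 37.9 kcal/mol in free energy above the isolated molecules.

And the zero itself: are the isolated molecules the only candidate? The substrate and the bromoethane also form a pair, and the count can begin there. That zero gives a barrier of 29.6 kcal/mol in electronic energy above the complex of the two partners. Counting from the complex of both partners instead of the separate molecules puts 7.0 kcal/mol on the electronic barrier. In free energy the same zero gives a barrier of 32.0 kcal/mol in free energy above the partners' complex. The potential was fitted to ωB97M-V with def2-TZVPD.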